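Which bonds change in this bicyclic molecule, and how high is the barrier for the step?

Begin with the groups on the reacting atoms in `CC(=O)O[C@@H]1C[C@@:6]2(C)[N:4]=[CH:2][C@@H:7]1[N:8]=[N:9]2>>CC(=O)O[C@@H]1C[C:6](C)=[N:4][CH:2]=[CH:7]1.[N:8]#[N:9]`. C6 carries a methyl group and a ring methylene, C7 carries a hydrogen, and the ring carbon joined to C7 carries the acetate ester group through its oxygen. As drawn, from left to right, this step is a retro-Diels-Alder loss of dinitrogen from the bicyclic adduct of an azine and an alkene. The reactant has C6 and C7 as its bridgeheads, and three two-atom bridges span them: N4 with C2, N8 with N9, and the methylene with the ester-bearing carbon. Any two of these bridges close a six-membered ring with the bridgeheads. C6-N9 breaks and N8-C7 breaks, which releases the nitrogen bridge as `[N:8]#[N:9]`; N9-N8 rises to a triple bond. What remains is the single six-membered ring of `CC(=O)O[C@H]1[CH:7]=[CH:2][N:4]=[C:6](C)C1`. C6-N4 rises to a double bond, C7-C2 rises to a double bond, and C2-N4 drops to a single bond. C6 now bears its methyl group on an imine carbon, and C7 is an alkene carbon bearing one hydrogen.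

The geometries come from B3LYP-D3(BJ)/def2-SVP; the barriers, electronic energies in the gas phase, count from the reactant at its lowest located minimum. From B3LYP-D3(BJ)/def2-SVP to ωB97M-V/def2-TZVP this step's barrier goes from 6.3 kcal/mol to 9.8 kcal/mol: by +3.5 kcal/mol. In its class, 376 steps computed alike, the same change comes to +3.3 kcal/mol in the median and to between +2.8 kcal/mol and +3.8 kcal/mol in eight of ten: this step lies inside that span. For a next step computed alike expect the barrier at ωB97M-V/def2-TZVP within 0.5 kcal/mol of its barrier at B3LYP-D3(BJ)/def2-SVP plus the class's median: in the class itself that held for eight of ten or more of the steps. This step's own barriers, 6.3 kcal/mol at B3LYP-D3(BJ)/def2-SVP and 9.8 kcal/mol at ωB97M-V/def2-TZVP, differ by 3.5 kcal/mol; the class's median added gives a sum of 9.6 kcal/mol, 0.2 kcal/mol away: within the allowance. This step belongs to the 376 steps counted.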